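Look first at the groups on this drawing: `C[C:6](=[CH2:1])[CH-:7][N+:5]#[C:8]c1ccc([N+](=O)[O-])cc1>>C[C:6]1=[CH:7][N:5]=[C:8](c2ccc([N+](=O)[O-])cc2)[CH2:1]1`. On the left, C8 carries a phenyl ring with a nitro group in the para position, C6 carries a methyl group, C7 carries one hydrogen, and C1 is a methylene end. The step drawn here, read from left to right, is a 1,5-electrocyclisation of a C-vinyl nitrile ylide.

What do you have on the left, atom by atom? You have an open chain that runs C1, C6, C7, N5, C8, with C1 and C8 as its two ends. C1 and C6 share a double bond, C6 and C7 share a single bond, and N5 and C8 share a triple bond. The formal charges sit on neighbouring atoms: minus on C7, plus on N5.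

And on the right? The product is a ring of five atoms, four carbons and one nitrogen, with no formal charge on any ring atom. Which bond is new? C8-C1 forms, and it closes the ring. Which bonds are gone? The drawing shows no bond that breaks. What you see instead is a change of bond type along the chain. C6-C1 drops to a single bond. C7-C6 rises to a double bond. C8-N5 drops to a double bond. What stands around C8 on the right? It has three neighbours: N5, C1 and the phenyl ring.

One set of geometries, optimised at B3LYP-D3(BJ)/def2-SVP, serves both levels; all energies are electronic energies in the gas phase; a reaction energy is the difference between the reactant and the product, each at its lowest located minimum. The reaction energy of this step is -43.4 kcal/mol at B3LYP-D3(BJ)/def2-SVP, -52.3 kcal/mol at ωB97M-V/def2-TZVP; the shift is -8.9 kcal/mol. In this class, with 99 steps counted, the shift has its median at -8.9 kcal/mol; -9.8 kcal/mol to -7.5 kcal/mol holds eight of ten; among those counted, this step lies inside that span. For a further step of this class, the reaction energy at ωB97M-V/def2-TZVP is estimated as the one at B3LYP-D3(BJ)/def2-SVP less 8.9 kcal/mol, allowing 1.4 kcal/mol, that span's farthest reach from its median; it is the shift's spread that the margin measures: how near either level comes to the true value is another matter. On this step -43.4 kcal/mol less 8.9 kcal/mol gives -52.3 kcal/mol, which is the value computed at ωB97M-V/def2-TZVP to the tenth.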